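From `C/[N+:4]([CH2-:2])=[CH:9]\C#N.CO/[CH:1]=[CH:6]/C>>CO[C@@H:1]1[C@@H:9](C#N)[N:4](C)[CH2:2][C@H:6]1C`, the bonds to be made are C9-C1 and C2-C6, and none is to be broken outright. The step drawn here, read from left to right, is a 1,3-dipolar cycloaddition of an azomethine ylide to an alkene.

The azomethine ylide, `[CH2-:2]/[N+:4](C)=[CH:9]/C#N`, presents a chain of three atoms. C2 is a methylene end with a formal negative charge. N4 bears a methyl group and a formal positive charge. C9 is joined to N4 by a double bond and carries one hydrogen and a cyano group. The alkene, `C/[CH:6]=[CH:1]/OC`, has its double bond between C1 and C6, with a methoxy group and one hydrogen on C1 and a methyl group and one hydrogen on C6; the methoxy and methyl groups stand trans as drawn. On the product side, C1-C6 drops to a single bond. The product, `CO[C@H:1]1[C@H:6](C)[CH2:2][N:4](C)[C@@H:9]1C#N`, is a neutral pyrrolidine, a five-membered ring with one nitrogen. N4 there has three single bonds and no formal charge, and C2 is a ring methylene group. C1, C6 and C9 are the stereocentres of the product, each with the configuration drawn.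

The two levels differ in how the energy is computed, not in the structures: the geometries are those of B3LYP-D3(BJ)/def2-SVP; a reaction energy is the difference between the separate, relaxed molecules of the two sides; the energies are electronic, in the gas phase. This step's reaction energy is -53.5 kcal/mol at B3LYP-D3(BJ)/def2-SVP and -47.8 kcal/mol at B3LYP-D3(BJ)/def2-TZVP; the shift is +5.7 kcal/mol. Among the 449 steps counted for this class, the shift has its median at +6.7 kcal/mol; +5.9 kcal/mol to +8.0 kcal/mol holds eight of ten; this step, one of those counted, lies under that span. As to a further step of the class, the class's rule gives that step's reaction energy at B3LYP-D3(BJ)/def2-TZVP as the one at B3LYP-D3(BJ)/def2-SVP plus 6.7 kcal/mol, allowing 1.3 kcal/mol (how far that span reaches from its median); it is the shift's spread that the margin measures: how near either level comes to the true value is another matter. Applied to this step, the rule turns -53.5 kcal/mol into -46.8 kcal/mol (plus 6.7 kcal/mol), where B3LYP-D3(BJ)/def2-TZVP gives -47.8 kcal/mol, 1.0 kcal/mol away, inside the margin; since the margin is the span's longer side, a step beyond the end nearer the median can still lie inside it. With the geometries unchanged, a better level, ωB97M-V/def2-TZVP, gives this step a reaction energy of -62.0 kcal/mol.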